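Two bonds have to be made and none has to be broken in `COC[N:8]=[N+:3]=[N-:6].CS(=O)(=O)[C:2]#[N:1]>>COC[n:8]1[n:3][n:6][n:1][c:2]1S(C)(=O)=O`: N8-C2 and N6-N1. As drawn, from left to right, this step is a 1,3-dipolar cycloaddition of an organic azide to a cyano group.

Read the azide `COC[N:8]=[N+:3]=[N-:6]` from left to right. A methoxymethyl group sits on N8, N3 is the middle nitrogen with the formal plus charge, and N6 is the end nitrogen with the formal minus charge. The partner `CS(=O)(=O)[C:2]#[N:1]` has a methyl group and two oxygens on sulfur, and on that same sulfur the carbon C2, which is triple-bonded to N1. So the two ends of the azide chain, N8 and N6, have to join the two ends of the triple bond, C2 and N1. The labels settle the orientation: N8, the nitrogen with the methoxymethyl group, ends up on the carbon that keeps the sulfonyl group.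

The ring in `COC[n:8]1[n:3][n:6][n:1][c:2]1S(C)(=O)=O` has five atoms, four of them nitrogen and one carbon. N8 and C2 are neighbours in that ring, each with its substituent. The drawing stops there; the energy and the distances along the way have to come from the calculation.

What follows is electronic energy at B3LYP-D3(BJ)/def2-SVP in the gas phase, with each barrier counted from the complex of the two partners, wherever nothing else is named. Bond orders are Wiberg bond orders in the IAO basis.

On the computed path, watch N8 and C2 on one side of the forming ring, N6 and N1 on the other. 25% of the way along the stretch of the path in which the bonds change, the electronic energy at B3LYP-D3(BJ)/def2-SVP in the gas phase lies 12.4 kcal/mol above the complex of the two partners; N8-C2 measures 2.05 Å (bond order 0.25), N6-N1 measures 2.49 Å (0.12).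

Where does the transition state lie on this stretch? The transition state comes at 40% of the stretch of the path in which the bonds change. How far have the new bonds changed there? The two forming bonds have made 27% of their change in bond order at the transition state, on average: by that measure (under 40% early, over 60% late) it is early; where it lies on the way, in per cent of the stretch, is another measure. How high is that pass for the two partners? The calculation gives a 15.0 kcal/mol barrier at B3LYP-D3(BJ)/def2-SVP in the gas phase, in electronic energy, above the complex of the two partners. Beside it stands a 19.6 kcal/mol barrier at ωB97M-V/def2-TZVP//B3LYP-D3(BJ)/def2-SVP in the gas phase, in electronic energy, above the complex of the two partners. Along the path the bonds change in one stage.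

Beyond the transition state, look again at C2 and N1, the two ends of the old triple bond. 76% of the way along the stretch of the path in which the bonds change, the electronic energy at B3LYP-D3(BJ)/def2-SVP in the gas phase lies 3.8 kcal/mol below the complex of the two partners; N8-C2 measures 1.44 Å (bond order 1.03), N6-N1 measures 1.87 Å (0.77). At 76% of that stretch the path is not yet at its end: the energy there lies 28.9 kcal/mol above the minimum at the product end of the path. The calculation assigns the step a reaction energy of -32.7 kcal/mol at B3LYP-D3(BJ)/def2-SVP in the gas phase, in electronic energy, between the minima at the two ends of the path.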